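What could the forecaster see? It had the structures, the bonds that change, the level and the medium. What could it not see? It had no number from the calculation. You start from the same drawing: `C[N:3]([CH2:2][CH:9]=[CH2:7])[C:5](c1ccccc1Cl)=[CH2:6]>>C/[N:3]=[C:5](/c1ccccc1Cl)[CH2:6][CH2:7][CH:9]=[CH2:2]`.

As drawn, from left to right, this step is a Claisen-type [3,3]-sigmatropic rearrangement of an allyl vinyl or allyl aryl ether, sulfide or amine.

Read the drawing slowly. N3 carries a methyl group, the allyl chain through C2, and C5. C5 bears the chlorophenyl group and is double-bonded to the methylene end C6. The allyl chain runs from C2 through C9 to its own methylene end, C7. Now follow the bonds in the product. C6-C7 forms and N3-C2 breaks. C5-N3 rises to a double bond and C2-C9 rises to a double bond. C6-C5 drops to a single bond, and C9-C7 drops to a single bond.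

How hard should this be? The forecaster reasoned that this step would be harder than the oxygen version. It reasoned that the nitrogen lone pair would be more tightly engaged and that the enamine would be a fairly stable start. From these two points it guessed a figure for the barrier.

What about the lengths at the saddle point? The forecaster argued that the breaking carbon-nitrogen bond would be longer and weaker than a carbon-oxygen bond, so the transition state should be roughly synchronous. It expected C6-C7 to be a little longer than N3-C2 there.

And where on the path should the transition state sit? The forecaster reasoned that the imine would be the stronger pi system, so the step should release energy. It concluded that the transition state should be central.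

Now turn to the calculation. Its saddle point has the reacting atoms in a ring of six atoms, arranged as a chair.

Take the bond that has to go. The optimised structures have an N3-C2 distance of 1.46 Å at the reactant end of the path and an N3-C2 distance of 1.96 Å at the transition state. The forecast of 2.02 Å for N3-C2 came out 0.06 Å too long, which counts as a hit.

And the bond that has to form? The saddle point has a C6-C7 distance of 2.13 Å. The forecast of 2.15 Å for C6-C7 came out 0.02 Å too long, which counts as a hit. For comparison, the path ends with a C6-C7 distance of 1.55 Å at the product end of the path.

How far has each bond come at that saddle point? For this you need two more quantities, and charges are IAO charges and bond orders are Wiberg bond orders in the IAO basis, at B3LYP-D3(BJ)/def2-SVP. The two bonds you watched carry a C6-C7 bond order of 0.46 at the transition state and an N3-C2 bond order of 0.48. Around the ring you read a C5-N3 bond order of 1.39 and a C2-C9 bond order of 1.40. Beside them stand a C6-C5 bond order of 1.39 and a C9-C7 bond order of 1.45.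

Put those on a scale. C6-C7 stands at 47% of its change in bond order, and N3-C2 stands at 51% of its change in bond order. The two forming and breaking bonds have made 49% of their change in bond order on average, and the calculation adds a synchronicity of 0.96 at the transition state. At the transition state, N3-C2 and C6-C7 are about equally far along. The path has a single stage. The blind forecast that the transition state would be central holds: the transition state is central.

What about the atoms? For the methylene end of the enamine, you can set -0.40 e on C6 at the reactant end of the path beside -0.29 e on C6 at the transition state. For the nitrogen, the pair is -0.17 e on N3 at the reactant end of the path and -0.25 e on N3 at the transition state.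

One question is left: how high is the climb? Energies are given in electronic energy at ωB97X-D/def2-SVP//B3LYP-D3(BJ)/def2-SVP in the gas phase, unless something else is named, and a barrier is counted from the minimum at the reactant end of the path. The step as a whole comes with a -5.7 kcal/mol reaction energy in electronic energy between the minima at the two ends of the path at ωB97X-D/def2-SVP//B3LYP-D3(BJ)/def2-SVP in the gas phase. For the saddle point the calculation gives a barrier in electronic energy above the minimum at the reactant end of the path at ωB97X-D/def2-SVP//B3LYP-D3(BJ)/def2-SVP in the gas phase that comes to 43.7 kcal/mol. The blind forecast of 27.0 kcal/mol for the barrier in electronic energy above the minimum at the reactant end of the path at ωB97X-D/def2-SVP//B3LYP-D3(BJ)/def2-SVP in the gas phase came out 16.7 kcal/mol too low.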